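Which bonds change in the step `C=C/[CH:1]=[N+:4](/C)[CH2-:6].C/[CH:2]=[CH:8]\OC(F)(F)F>>C=C[C@H:1]1[N:4](C)[CH2:6][C@@H:8](OC(F)(F)F)[C@H:2]1C`, how far have they come at the transition state, and how high is its barrier?

C1 carries a vinyl group and is drawn doubly bonded to the positively charged N4, which also bears a methyl group. C6 is a methylene end bonded to the same nitrogen, and it holds the formal negative charge. C2 carries a methyl group, and C8 carries the oxygen of a trifluoromethoxy group. Partner A is `C=C/[CH:1]=[N+:4](\[CH2-:6])C`, which bears C1, N4 and C6, and partner B is `C/[CH:2]=[CH:8]\OC(F)(F)F`, which bears C2 and C8. In the product C1 is bonded to C2 and C6 to C8. C1-C2 and C6-C8 are thus the two bonds that form, so a ring of five atoms closes: C1, N4, C6, C8 and C2. C1-N4 drops to a single bond, and C2-C8 drops to a single bond. The vinyl, methyl and trifluoromethoxy groups stay on their atoms. The step drawn here, read from left to right, is a 1,3-dipolar cycloaddition of an azomethine ylide to an alkene.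

How long are the two new bonds at the transition state? Has one come further than the other? Which partner gives up electrons?

The saddle point is exo, its reacting atoms form a ring of five atoms, and it carries a single imaginary frequency of 346i cm-1. The optimised structure has lengths of 2.60 Å for C1-C2 and 2.28 Å for C6-C8 at the transition state. For comparison, the finished ring has C1-C2 measuring 1.56 Å at the product end of the path and C6-C8 measuring 1.52 Å. By bond order is meant the Wiberg bond order in the IAO basis, by charge the IAO charge, at B3LYP-D3(BJ)/def2-SVP. Read in bond order, the bond order of C1-C2 at the transition state, 0.22, is smaller than that of C6-C8, 0.32. C1-C2 stands at 22% of its change in bond order at the transition state, and C6-C8 stands at 31% of its change in bond order. Among the bonds already present, the structure shows a C1-N4 bond order of 1.26, a C2-C8 bond order of 1.56 and an N4-C6 bond order of 1.30. Where along the path does this put the saddle point? The saddle point is early.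

Which way does charge move on the way there? Partner A has given up 0.13 e of charge at the transition state, and partner B has taken up 0.13 e of charge at the transition state.

Energies enter now. Unless something else is named, barriers are counted from the complex of the two partners and given in free energy (low modes after Grimme, 1 M), in the gas phase, at PBE0-D3(BJ)/def2-TZVP//B3LYP-D3(BJ)/def2-SVP. What does it cost to bend each partner into shape? The electronic distortion energy of partner A at B3LYP-D3(BJ)/def2-SVP in the gas phase, 7.9 kcal/mol, and that of partner B, 8.7 kcal/mol, are about the same. Their contact brings an electronic interaction energy of -17.6 kcal/mol between the two distorted partners at the transition state at B3LYP-D3(BJ)/def2-SVP in the gas phase.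

How high is the step? The calculation gives a barrier that comes to 9.5 kcal/mol in free energy (low modes after Grimme, 1 M) above the complex of the two partners at PBE0-D3(BJ)/def2-TZVP//B3LYP-D3(BJ)/def2-SVP in the gas phase. The path has a single stage. Where does it end? The step closes with a reaction energy of -50.9 kcal/mol in free energy (low modes after Grimme, 1 M) between the minima at the two ends of the path at PBE0-D3(BJ)/def2-TZVP//B3LYP-D3(BJ)/def2-SVP in the gas phase.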